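A: The forecaster thought of the five-membered ring before anything else. Here is the step as drawn: `C[n:5]1[n:9][c:4](-c2ccc(Cl)cc2)[o:7][c:8]1=O>>C[N-:5][N+:9]#[C:4]c1ccc(Cl)cc1.O=[C:8]=[O:7]`. As drawn, from left to right, this step is a loss of carbon dioxide from a 1,3,4-oxadiazol-2(3H)-one to a nitrile imine.

B: What did it make of that ring?

A: The forecaster reasoned that the ring bonds were strong. It judged the nitrile imine to be a high-energy dipole. The step should therefore be strongly endothermic.

B: Would anything help it along?

A: The forecaster argued that only the carbon dioxide fragment would make the step feasible. It assumed that the aryl group on C4 and the methyl group on N5 would stabilise the dipole somewhat, and that the chlorine on the aryl ring would trim a little of that help. It concluded with one figure for the barrier.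

B: And what would the transition state look like?

A: The forecaster inferred that so endothermic a step would place the transition state close to the products. It expected a late transition state, with both breaking bonds stretched beyond their equilibrium lengths.

B: Would both stretch to the same extent?

A: The forecaster expected C4-O7 to stretch further. It reasoned that C4 would be building triple-bond character toward N9, and that the ester-type oxygen would leave readily. The lone pair of N5 should stay engaged with the carbonyl at C8, so N5-C8 should lag somewhat.

B: Now the calculation. On what terms do we read it?

A: The level is ωB97M-V/def2-TZVP//B3LYP-D3(BJ)/def2-SVP in the gas phase and the energies are given in electronic energy, unless something else is named; a barrier is counted from the minimum at the reactant end of the path.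

B: What does the step cost from end to end?

A: The calculation gives a 49.2 kcal/mol reaction energy in electronic energy between the minima at the two ends of the path at ωB97M-V/def2-TZVP//B3LYP-D3(BJ)/def2-SVP in the gas phase.

B: And the saddle point between the two ends?

A: It carries a single imaginary frequency of 212i cm-1, and the path has a single stage. The molecule has to pass over a barrier in electronic energy above the minimum at the reactant end of the path at ωB97M-V/def2-TZVP//B3LYP-D3(BJ)/def2-SVP in the gas phase that comes to 61.2 kcal/mol. The blind forecast of 38.0 kcal/mol for the barrier in electronic energy above the minimum at the reactant end of the path at ωB97M-V/def2-TZVP//B3LYP-D3(BJ)/def2-SVP in the gas phase was 23.2 kcal/mol too low.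

B: Now the geometry. Where does the carbon-oxygen bond start?

A: The ring has C4-O7 at 1.36 Å at the reactant end of the path.

B: And at the top of the climb?

A: The optimised structure has C4-O7 at 2.48 Å at the transition state. The forecast of 2.05 Å for C4-O7 was 0.43 Å too short.

B: The carbon-nitrogen bond?

A: The ring starts with N5-C8 at 1.37 Å at the reactant end of the path, and the saddle point brings N5-C8 at 1.67 Å at the transition state. The forecast of 1.88 Å for N5-C8 was 0.21 Å too long.

B: Which motion carries the crossing?

A: C4-O7 makes up 72% of the stretching of the two breaking bonds in the imaginary mode, and N5-C8 makes up 28% of the stretching of the two breaking bonds in the imaginary mode.

B: How do the bonds look by their electrons?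

A: Charges are IAO charges and bond orders are Wiberg bond orders in the IAO basis, at B3LYP-D3(BJ)/def2-SVP. The two breaking bonds show a bond order of 0.11 for C4-O7 at the transition state and a bond order of 0.61 for N5-C8. C4-O7 is further along than N5-C8 at the transition state, and along the path N5-C8 lags behind C4-O7.

B: What about the remaining ring bonds?

A: The saddle point has a bond order of 2.21 for C4-N9 at the transition state, a bond order of 1.58 for C8-O7 and a bond order of 1.26 for N9-N5.

B: And the charge on the ring oxygen?

A: The path runs from O7 with a charge of -0.31 e at the reactant end of the path to O7 with a charge of -0.53 e at the transition state.

B: Can you put a figure on the progress of each breaking bond?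

A: C4-O7 has made 90% of its change in bond order, and N5-C8 has made 48% of its change in bond order. The two breaking bonds have made 69% of their change in bond order on average. For the look of the saddle point as a whole, the blind forecast that the transition state would be late holds: the transition state is late.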